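`C/C(C1OCCO1)=[C:1]1\[CH2:2][C:6](=O)[O:5]1`

C2-C6 and O5-C1 are the two bonds that have to break in `C/C(C1OCCO1)=[C:1]1\[CH2:2][C:6](=O)[O:5]1>>CC(C1OCCO1)=[C:1]=[CH2:2].O=[C:6]=[O:5]`. The step drawn here, read from left to right, is a loss of carbon dioxide from a 4-alkylidene beta-lactone to an allene. The reactant, `C/C(=[C:1]1\[CH2:2][C:6](=O)[O:5]1)C1OCCO1`, contains a four-membered ring of C1, C2, C6 and O5. C2, a methylene carbon, links C1 to C6, and O5 closes the ring from C6 to C1. C6 also bears a carbonyl oxygen. Outside the ring, C1 bears a double bond to a carbon that carries a methyl group and a dioxolane ring, attached through the ring carbon between its two oxygen atoms. With both bonds gone, the four-membered ring is open and two molecules result. One is carbon dioxide, `O=[C:6]=[O:5]`, in which C6-O5 rises to a double bond, and C6 now bears two double bonds to oxygen. The other is the allene `[CH2:2]=[C:1]=C(C)C1OCCO1`, in which C2-C1 rises to a double bond. C1 is now the central carbon of the allene, with two double bonds, and C2 is its methylene end. Geometries from B3LYP-D3(BJ)/def2-SVP; on them electronic energies in the gas phase, barriers from the reactant at its lowest located minimum. -0.3 kcal/mol: by so much this step's barrier moves from M06-2X/def2-TZVP, 53.3 kcal/mol, to ωB97M-V/def2-TZVP, 53.0 kcal/mol. For that change the class's median is -1.1 kcal/mol over 60 steps computed alike; eight of ten lie between -1.4 kcal/mol and -0.7 kcal/mol; this step lies over the upper end of that span. In eight of ten or more of these steps the class's median, added to the barrier at M06-2X/def2-TZVP, gave the barrier at ωB97M-V/def2-TZVP to within 0.4 kcal/mol: on a next step of the class computed alike allow for that much. Taken as it is, this step's barrier at M06-2X/def2-TZVP misses the one at ωB97M-V/def2-TZVP by 0.3 kcal/mol; the sum with the median, 52.2 kcal/mol, is 0.8 kcal/mol off, outside the allowance; on this step the median added makes the miss larger, not smaller. The 60 steps counted include this step.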